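`N#CC[CH2:3][c:8]1[n:5][o:9][c:4](=O)[o:2]1`

I begin with what sits on the reacting atoms. The ring has five members: C8, N5, O9, C4 and O2. C8 carries the chain through C3, and that chain ends in a cyano group. N5 sits next to C8 and is bonded to O9. C4 carries a carbonyl oxygen and links O9 to O2. I write the step down: `N#CC[CH2:3][c:8]1[n:5][o:9][c:4](=O)[o:2]1>>N#CC[CH2:3][N:5]=[C:8]=[O:2].O=[C:4]=[O:9]`. As drawn, from left to right, this step is a loss of carbon dioxide from a dioxazolone to an isocyanate (the Lossen type).

I read the changes off the drawing. C3-N5 forms. C3-C8 breaks. N5-O9 breaks. C4-O2 breaks. So C3 moves from C8 to N5, and C4 leaves with O9 as carbon dioxide. That is my map, and I commit to it.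

Now for what the structures alone suggested to a forecaster. The forecaster reasoned that the ring should open first. Stretching N5-O9 and C4-O2 would let carbon dioxide begin to depart. The alkyl group on C3 would start to bridge toward N5 only once the nitrogen had become electron-deficient. So C4-O2 should change before C3-N5. The forecaster assumed that the ring fragmentation would carry the cost of the barrier. The transition state should sit roughly midway. The forecaster pictured fragmentation and migration as separated in time. The path should then run in two stages through a single transition state.

I walk the path now, and I need a scale for it. Energies are given in electronic energy at B3LYP-D3(BJ)/def2-SVP in the gas phase, unless something else is named, and a barrier is counted from the minimum at the reactant end of the path. For the bonds, by bond order is meant the Wiberg bond order in the IAO basis, by charge the IAO charge.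

I start by watching C4-O2 and N5-O9 on the climb. At 26% of the stretch of the path in which the bonds change the electronic energy at B3LYP-D3(BJ)/def2-SVP in the gas phase is 32.9 kcal/mol above the minimum at the reactant end of the path, with C3-N5 at 2.32 Å (bond order 0.04), C3-C8 at 1.53 Å (0.93), N5-O9 at 1.68 Å (0.66), C4-O2 at 2.04 Å (0.32).

Where does the transition state lie? The transition state comes at 42% of the stretch of the path in which the bonds change. At the transition state, C4-O2 is further along than N5-O9, and at the transition state, C3-N5 is less advanced than N5-O9. The blind forecast that the transition state would be central holds: judged by how far the bond changes have come at the transition state, 46% on average (under 40% early, over 60% late), the transition state is central; the per cent of the stretch says where it lies on the way, which is another measure.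

How high is the transition state? The calculation gives a barrier in electronic energy above the minimum at the reactant end of the path at ωB97M-V/def2-TZVP//B3LYP-D3(BJ)/def2-SVP in the gas phase that comes to 41.1 kcal/mol. Next to it stands a barrier in electronic energy above the minimum at the reactant end of the path at B3LYP-D3(BJ)/def2-SVP in the gas phase that comes to 38.0 kcal/mol. The blind forecast of 36.0 kcal/mol for the barrier in electronic energy above the minimum at the reactant end of the path at B3LYP-D3(BJ)/def2-SVP in the gas phase came out 2.0 kcal/mol too low, which counts as a hit.

Do the bonds change together or one after the other? Along the path C4-O2 changes before N5-O9. C4-O2 reaches half of its change at 17% of the stretch of the path in which the bonds change, and N5-O9 reaches half of its change at 35% of that stretch. C3-C8 reaches half of its change at 63% of that stretch, and C3-N5 reaches half of its change at 68% of that stretch. Concerning the sequence, the blind forecast that C4-O2 would change before C3-N5 along the path holds: along the path C4-O2 changes before C3-N5. As for the shape of the path, the forecast that the path would run in two stages does not hold: along the path the bonds change in one stage.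

I turn to C3-N5 and C3-C8, the two bonds at the migrating carbon. At 99% of the stretch of the path in which the bonds change the electronic energy at B3LYP-D3(BJ)/def2-SVP in the gas phase is 14.5 kcal/mol below the minimum at the reactant end of the path, with C3-N5 at 1.54 Å (bond order 0.87), C3-C8 at 2.05 Å (0.09), N5-O9 at 2.74 Å (0.00), C4-O2 at 2.62 Å (0.01). At 99% of that stretch the path is not yet at its end: the energy there lies 31.3 kcal/mol above the minimum at the product end of the path. The step closes with a reaction energy of -45.8 kcal/mol in electronic energy between the minima at the two ends of the path at B3LYP-D3(BJ)/def2-SVP in the gas phase.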